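I start with the ring in which the bonds change, and for that I write the step down: `COC(=O)[C:9]#[N+:7][N-:4]C.c1csc([C:5]#[CH:6])c1>>COC(=O)[c:9]1[n:7][n:4](C)[cH:6][c:5]1-c1cccs1`. At the saddle point the reacting atoms form a ring of five: C9, N7, N4, C6 and C5. The step drawn here, read from left to right, is a 1,3-dipolar cycloaddition of a nitrile imine to an alkyne.

Now I read the partners. C9 carries the ester group and is triply bonded to N7. N7 is joined to N4, and N4 carries a methyl group. N7 has the formal plus charge, N4 the formal minus charge. In the alkyne, C5 carries the thiophene ring and C6 carries the terminal hydrogen. Two bonds form: C9-C5 and N4-C6. The ester group stays on C9 and the thiophene ring stays on C5, so these two groups end up on neighbouring ring atoms.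

That settles the structures. Now the method. The saddle point and the minima on both sides were optimised at B3LYP-D3(BJ)/def2-SVP, in the gas phase. Every other level here is a single point on those geometries.

My questions are plain. What barrier does each level give for this one saddle point? What reaction energy? How far does each number lie from the value at the geometry's own level?

I fix the convention now: unless something else is named, barriers are counted from the separated molecules and given in electronic energy, in the gas phase, at B3LYP-D3(BJ)/def2-SVP. I take the geometry's own level as my reference, and there the calculation finds a 4.5 kcal/mol barrier above the separated molecules, in electronic energy at B3LYP-D3(BJ)/def2-SVP in the gas phase. I go through the single points one at a time. The first carries a 13.1 kcal/mol barrier above the separated molecules, in electronic energy at B3LYP/6-31G(d)//B3LYP-D3(BJ)/def2-SVP in the gas phase. The second shares its basis set with the first and carries a 7.2 kcal/mol barrier above the separated molecules, in electronic energy at M06-2X/6-31G(d)//B3LYP-D3(BJ)/def2-SVP in the gas phase. Two levels remain, both with the basis set of the geometry's own level. One comes out with a 4.3 kcal/mol barrier above the separated molecules, in electronic energy at PBE0-D3(BJ)/def2-SVP//B3LYP-D3(BJ)/def2-SVP in the gas phase. The other comes out with a 7.6 kcal/mol barrier above the separated molecules, in electronic energy at ωB97X-D/def2-SVP//B3LYP-D3(BJ)/def2-SVP in the gas phase.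

Now the product side, `COC(=O)c1nn(C)cc1-c1cccs1`. At the geometry's own level I write down a reaction energy that comes to -112.2 kcal/mol between the separate, relaxed molecules of the two sides, in electronic energy at B3LYP-D3(BJ)/def2-SVP in the gas phase. The first single point has a reaction energy that comes to -104.3 kcal/mol between the separate, relaxed molecules of the two sides, in electronic energy at B3LYP/6-31G(d)//B3LYP-D3(BJ)/def2-SVP in the gas phase. The second has a reaction energy that comes to -118.2 kcal/mol between the separate, relaxed molecules of the two sides, in electronic energy at M06-2X/6-31G(d)//B3LYP-D3(BJ)/def2-SVP in the gas phase. The third has a reaction energy that comes to -123.3 kcal/mol between the separate, relaxed molecules of the two sides, in electronic energy at PBE0-D3(BJ)/def2-SVP//B3LYP-D3(BJ)/def2-SVP in the gas phase. The fourth has a reaction energy that comes to -121.2 kcal/mol between the separate, relaxed molecules of the two sides, in electronic energy at ωB97X-D/def2-SVP//B3LYP-D3(BJ)/def2-SVP in the gas phase.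

Then the shifts of the barrier, in the same order of levels. I begin again with the first single point: in electronic energy in the gas phase, the change from B3LYP-D3(BJ)/def2-SVP to B3LYP/6-31G(d)//B3LYP-D3(BJ)/def2-SVP raises the barrier, counted from the separated molecules, by 8.6 kcal/mol. For the second, in electronic energy in the gas phase, the change from B3LYP-D3(BJ)/def2-SVP to M06-2X/6-31G(d)//B3LYP-D3(BJ)/def2-SVP raises the barrier, counted from the separated molecules, by 2.7 kcal/mol. On to the third: in electronic energy in the gas phase, the change from B3LYP-D3(BJ)/def2-SVP to PBE0-D3(BJ)/def2-SVP//B3LYP-D3(BJ)/def2-SVP moves the barrier, counted from the separated molecules, by 0.2 kcal/mol: the two values count as about the same. And for the fourth, in electronic energy in the gas phase, the change from B3LYP-D3(BJ)/def2-SVP to ωB97X-D/def2-SVP//B3LYP-D3(BJ)/def2-SVP raises the barrier, counted from the separated molecules, by 3.1 kcal/mol. Outside that comparison, for steps of this kind the more reliable ωB97M-V/def2-TZVP puts the reaction energy about 5 kcal/mol higher than M06-2X/6-31G(d) does, which would make it about -113 kcal/mol for this step. ωB97M-V/def2-TZVP also gives this step a barrier of 8.5 kcal/mol, though there it is not clearly the better level.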